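Notes to self, beginning with the groups at the reacting atoms in `C[C:5](C)=[O+:8][O-:4].FC(F)C[OH:2]>>C[C:5](C)([O:8][OH:4])[O:2]CC(F)F`: two methyl groups sit on C5, and a difluoroethyl chain sits on O2, with both fluorines on the carbon next to the methylene attached to O2. The step drawn here, read from left to right, is an addition of the O-H bond of a single water or alcohol molecule across a carbonyl oxide, computed in the gas phase. On the left stand two molecules. One is the carbonyl oxide `C[C:5](C)=[O+:8][O-:4]`, with C5 as its carbon. The other is difluoroethanol, `[OH:2]CC(F)F`, with O2 as its hydroxyl oxygen and H2 as the hydrogen on that oxygen. In the carbonyl oxide, C5-O8 is drawn as a double bond, O8 carries the formal positive charge and O4, the terminal oxygen, carries the formal negative charge. On the right stands one molecule, `C[C:5](C)([O:8][OH:4])[O:2]CC(F)F`, drawn with no formal charges. It is a hydroperoxide: O4 now carries the former H2. Two bonds are new on the product side. C5-O2 forms between the carbon of the carbonyl oxide and the alcohol oxygen, and O4-H2 forms at the terminal oxygen. One bond is gone: O2-H2 breaks, and O2 becomes an ether oxygen linking C5 to the difluoroethyl chain. C5-O8 drops to a single bond, and C5 carries four single bonds in the product. Energies, geometries and harmonic frequencies alike come from B3LYP-D3(BJ)/def2-SVP, gas phase; throughout this class two molecules become one; both reaction energies are taken between the separate, relaxed molecules of the two sides, the reactant side's energy being taken off the product side's. The correction of this step is +2.8 kcal/mol: its reaction energy is -41.1 kcal/mol in electronic energy and -38.3 kcal/mol with zero-point energy. The correction is a change in zero-point energy, the energy that every vibration keeps even at absolute zero: one molecule made from two has more vibrations than the two had together. Class aside, over 22,029 computed steps in which two molecules become one, none larger than 28 non-hydrogen atoms, around a median of +4.5 kcal/mol, four in five of the corrections lie from +3.4 kcal/mol to +5.6 kcal/mol; for a similar step of a class not counted here: add 4.5 kcal/mol to its electronic reaction energy; margin 1.1 kcal/mol. That margin comes from the classes counted, most of them cycloadditions, and holds less often outside them. Narrowed to this class (95 counted steps) the median correction is +3.7 kcal/mol and four in five fall between +2.9 kcal/mol and +4.9 kcal/mol; this step lies under that range. For a further step of the class: add 3.7 kcal/mol to its electronic reaction energy to obtain the one with zero-point energy; margin 1.2 kcal/mol (how far that range reaches from its median); it is the correction's spread that the margin measures: how accurate the reaction energy is at this level is another matter. For this step the count of molecules alone leads to -36.6 kcal/mol, the calculation to -38.3 kcal/mol: a gap of 1.7 kcal/mol, outside the count's margin of 1.1 kcal/mol. By the class's median, -41.1 kcal/mol plus 3.7 kcal/mol, the estimate for this step is -37.4 kcal/mol: a gap of 0.9 kcal/mol to the computed -38.3 kcal/mol, inside the class's margin of 1.2 kcal/mol; the nearer estimate is the class's; since the class's margin is the longer side of the class's range, a step beyond the end nearer the median can still lie inside that margin.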